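Both reactions start from the same four-membered ring: one nitrogen, three carbons, a double bond between carbon and nitrogen, and a trifluoromethyl group on the carbon of that double bond. Both also open this ring in the same way. One reaction is `CCC(=O)[C@H:4]1[CH2:8][C:5](C(F)(F)F)=[N:6]1>>CCC(=O)/[CH:4]=[N:6]/[C:5](C(F)(F)F)=[CH2:8]` and the other is `FC(F)(F)[C:5]1=[N:6][C@H:4](c2ncco2)[CH2:8]1>>FC(F)(F)[C:5](/[N:6]=[CH:4]/c1ncco1)=[CH2:8]`.

Reading the labels, C5 carries the trifluoromethyl group and is double-bonded to N6, C8 is the ring methylene, and C4 sits between C8 and N6. C8-C4 breaks. N6-C4 rises to a double bond, C8-C5 rises to a double bond, and C5-N6 drops to a single bond.

The one difference sits on C4: a propanoyl group in one reaction, an oxazol-2-yl group in the other. C4 is an atom that loses a bond, so the change stands directly on a reacting atom, at the carbon where the ring comes apart. How high is the barrier with each group? How far has the breaking bond got at each transition state? Where does each reaction end up?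

Barriers are counted from the reactant at its lowest located minimum; unless something else is named they are given in electronic energy, in the gas phase, at ωB97M-V/def2-TZVP//B3LYP-D3(BJ)/def2-SVP. For the group on C4, going from the propanoyl member to the oxazol-2-yl member lowers the barrier in electronic energy above the reactant at its lowest located minimum at ωB97M-V/def2-TZVP//B3LYP-D3(BJ)/def2-SVP in the gas phase by 2.0 kcal/mol, from 35.5 kcal/mol to 33.5 kcal/mol.

Now the two transition states. Bond orders are Wiberg bond orders in the IAO basis, at B3LYP-D3(BJ)/def2-SVP. The bond to ask about is C8-C4, the one that breaks at the carbon bearing the group. How far has it come in each member? The share of its change in bond order that C8-C4 has made at the transition state of the propanoyl member, 43%, and that at the transition state of the oxazol-2-yl member, 46%, are about the same. And where on the path does each saddle point stand? The transition state is central in both members. In the propanoyl member the transition state has the s-trans shape: the carbonyl group on C4 has its oxygen on the side of its bond to C4 away from the forming double bond N6-C4.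

Past the transition state, both paths arrive at an open chain with C4 double-bonded to N6 and C5 double-bonded to C8. How do these open chains compare with their rings? The reaction energy in electronic energy between the separate, relaxed molecules of the two sides at ωB97M-V/def2-TZVP//B3LYP-D3(BJ)/def2-SVP in the gas phase for the oxazol-2-yl member, -5.1 kcal/mol, is lower than that for the propanoyl member, -4.0 kcal/mol. A second pair of barriers stands beside the first: the barrier in electronic energy above the reactant at its lowest located minimum at B3LYP-D3(BJ)/def2-SVP in the gas phase for the propanoyl member, 31.7 kcal/mol, is higher than that for the oxazol-2-yl member, 28.5 kcal/mol.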